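Groups on the reacting atoms, read off the drawing: `C[SiH:9](C)[C:1](c1c(F)c(F)c(F)c(F)c1F)=[O:3]>>C[SiH:9](C)[O:3][C:1]c1c(F)c(F)c(F)c(F)c1F`. As drawn, from left to right, this step is a 1,2-shift of silicon from carbon to oxygen in an acylsilane.

In the reactant, C1 is a carbonyl carbon with three neighbours: O3 through a double bond, Si9 through a single bond, and one carbon of a six-membered benzene ring. The five remaining ring carbons each carry a fluorine, which makes the group on C1 a pentafluorophenyl group. Si9 bears two methyl groups and a hydrogen besides its bond to C1. O3 has C1 as its sole partner. Si9 and O3 are unbonded in the reactant, and each is attached directly to C1.

Now the bond changes, as drawn. Si9-C1 breaks. Si9-O3 forms. Si9 passes from C1 to O3, and C1-O3 drops to a single bond. In the product, O3 bridges Si9 and C1. C1 is bonded to O3 and to the ring carbon and to no further atom, and it has no hydrogen. As drawn, that makes C1 a divalent carbene carbon, with a siloxy group and the pentafluorophenyl group as its two substituents. Reactant and product are isomers, and neither structure carries a formal charge.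

Each barrier stands above the reactant at its lowest located minimum; the structures are the gas-phase ones throughout, and a solvent model is laid on them in single-point calculations; the level is B3LYP-D3(BJ)/def2-SVP throughout, and the kind of energy is electronic. The barrier of this step is 36.8 kcal/mol in the gas phase, 37.5 kcal/mol in a conductor-like polarizable continuum model of acetonitrile; the shift with the change of medium is +0.7 kcal/mol. Among the steps counted for the class, 105 in all, the barrier shifts by a median of +1.0 kcal/mol, in eight of ten steps by +0.2 kcal/mol to +1.7 kcal/mol; this step belongs to those counted and lies within that span. For a further step that belongs to this class, add 1.0 kcal/mol to its barrier in the gas phase to estimate the one in the conductor-like model of acetonitrile, the margin being 0.8 kcal/mol (so far does the span reach from its median); that margin is on the change of medium alone; with 0.8 kcal/mol of margin on 1.0 kcal/mol, eight cases of ten share the sign of the shift, while its size runs from +0.2 kcal/mol to +1.7 kcal/mol. Carried out on this step, the rule gives 36.8 kcal/mol plus 1.0 kcal/mol, that is 37.8 kcal/mol, and the calculation in the conductor-like model of acetonitrile has 37.5 kcal/mol; the two lie 0.3 kcal/mol apart, inside the margin; without the 1.0 kcal/mol of the rule the gap is 0.7 kcal/mol.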